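Both members are enol carbamates, `C[C:2](C)=[C:1](C)O[C:9](N)=[O:5]` and `C[C:2](C)=[C:1](N)O[C:9](N)=[O:5]`. In each, C1 is an alkene carbon that already carries the carbamate oxygen, and through that oxygen it is tied to the carbonyl carbon C9. C2, the other alkene carbon, bears two methyl groups. O5 is the carbonyl oxygen on C9, and C9 also holds an amino group of its own.

What has to happen can be read from the methyl member, `C[C:1](O[C:9](N)=[O:5])=[C:2](C)C>>C[C@@:1]12O[C@:9]1(N)[O:5][C:2]2(C)C`. The bond C9-C1 forms and the bond C2-O5 forms. The four reacting atoms close a ring of four, fused to a ring of three made of C1, the bridging oxygen and C9.

What is changed? The group on C1 is methyl in one member and amino in the other. It sits directly on an atom that gains a bond.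

What would one expect from that? The forecaster reasoned that C1 would become electron-deficient as the alkene gives up its double bond. It argued that the lone pair of an amino group should steady such a carbon, and that a methyl group would offer only weak help. The forecaster thought that the amino group's conjugation with the alkene in the reactant would be given up on the way, and that this should cost something. It expected the help at the transition state to outweigh that cost.

How high are the barriers? A word on conventions: unless something else is named, an energy here is an electronic energy at ωB97M-V/def2-TZVP on geometries from B3LYP-D3(BJ)/def2-SVP in the gas phase, and a barrier is counted from the minimum at the reactant end of the path. On which member it is: the blind forecast that the amino member would have the lower barrier holds: the barrier in electronic energy above the minimum at the reactant end of the path at ωB97M-V/def2-TZVP//B3LYP-D3(BJ)/def2-SVP in the gas phase for the amino member, 76.1 kcal/mol, is lower than that for the methyl member, 77.6 kcal/mol. The calculation finds that the barrier in electronic energy above the minimum at the reactant end of the path at ωB97M-V/def2-TZVP//B3LYP-D3(BJ)/def2-SVP in the gas phase of the amino member lies 1.5 kcal/mol below that of the methyl member. On the size of the gap: the blind forecast of 3.0 kcal/mol for the gap by which the amino member would lie below the other, both barriers taken in electronic energy above the minimum at the reactant end of the path at ωB97M-V/def2-TZVP//B3LYP-D3(BJ)/def2-SVP in the gas phase, came out 1.5 kcal/mol too large, which counts as a hit.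

How do the two forming bonds stand at each transition state? For what follows, the bond orders are of Wiberg's kind, in the IAO basis and the charges are IAO charges, at B3LYP-D3(BJ)/def2-SVP. The calculation finds that C9-C1 is further along than C2-O5 at the transition state of the methyl member, and at the transition state of the amino member, C9-C1 is further along than C2-O5. As to its place on the path, the transition state is central in both members.

What sits on the substituted carbon? According to the calculation, the charge on C1 at the transition state of the amino member, 0.16 e, is more positive than that at the transition state of the methyl member, 0.08 e. For the other reacting atoms, the two members are about the same in the mean share of their change in bond order that the two forming bonds have made, the charge on C2, the charge on O5, the charge on C9 and the synchronicity, all at the transition state.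

Where does the step end? The calculation finds that the reaction energy in electronic energy between the minima at the two ends of the path at ωB97M-V/def2-TZVP//B3LYP-D3(BJ)/def2-SVP in the gas phase for the methyl member, 43.6 kcal/mol, and that for the amino member, 42.8 kcal/mol, are about the same.

What do the geometries' own energies give? The calculation yields a barrier for the methyl member of 79.4 kcal/mol in electronic energy above the minimum at the reactant end of the path at B3LYP-D3(BJ)/def2-SVP in the gas phase. Beside it stands a barrier for the amino member of 78.0 kcal/mol in electronic energy above the minimum at the reactant end of the path at B3LYP-D3(BJ)/def2-SVP in the gas phase.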